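Question: how high is the barrier for the transfer of two hydrogen atoms from `[NH2:6][CH2:1][OH:4]` to `[CH2:8]=[N:7]N`, and what does the transition state look like?

The forecaster could see the two drawn structures, the bonds that change, and the level and medium asked for. It could see no energy, no length and no bond order from the calculation.

The structures say this much. Partner A is `[NH2:6][CH2:1][OH:4]`, which bears H1, C1, O4, N6 and H4, and partner B is `[CH2:8]=[N:7]N`, which bears N7 and C8. In partner A the carbon C1 carries the hydrogen H1, the hydroxyl oxygen O4 and the amino nitrogen N6, and O4 carries H4. In partner B the methylene carbon C8 is doubly bonded to N7, which carries an amino group. C1-H1 breaks and H1-C8 forms. O4-H4 breaks and H4-N7 forms. The products are `[NH2:6][CH:1]=[O:4]` and `[CH3:8][NH:7]N`. The atoms O4, C1, H1, C8, N7 and H4 close a ring of six atoms at the transition state.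

The forecaster reasoned that both hydrogens would travel in a single pass through this ring, with no charged intermediate. It thought that two bonds would have to stretch at once in a tight ring, and it expected the passage of H1 from carbon to carbon to be the hard part. From this the forecaster inferred its guess for the barrier. The forecaster assumed that the step would release energy and that the proton H4 would trail the hydride-like H1. H1 was therefore expected to sit roughly midway between C1 and C8. The bond from O4 to H4 should then be stretched only slightly beyond its resting length. The forecaster concluded that the transition state would be central.

Now the calculation, geometry first. The saddle point shows 1.52 Å for H1-C8 and 1.17 Å for H4-N7 and 1.28 Å for C1-H1 and 1.34 Å for O4-H4 at the transition state. For reference, the path starts with O4-H4 measuring 0.97 Å at the reactant end of the path and ends with H1-C8 measuring 1.11 Å at the product end of the path. For the bond orders, the charges are IAO charges and the bond orders are of Wiberg's kind, in the IAO basis, at B3LYP-D3(BJ)/def2-SVP. On the two forming bonds, the bond order of H1-C8 at the transition state, 0.33, is smaller than that of H4-N7, 0.58. On the two breaking bonds, the bond order of C1-H1 at the transition state, 0.58, is larger than that of O4-H4, 0.31. The forecaster's guess that the proton H4 would trail H1 therefore did not hold: H4 is ahead. Over the whole ring, the four forming and breaking bonds have made 49% of their change in bond order on average at the transition state.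

For the energies, what follows is electronic energy at ωB97M-V/def2-TZVP on geometries from B3LYP-D3(BJ)/def2-SVP in the gas phase wherever nothing else is named, with each barrier counted from the complex of the two partners. The calculation gives a 37.9 kcal/mol barrier in electronic energy above the complex of the two partners at ωB97M-V/def2-TZVP//B3LYP-D3(BJ)/def2-SVP in the gas phase. It also gives a reaction energy of -20.0 kcal/mol in electronic energy between the minima at the two ends of the path at ωB97M-V/def2-TZVP//B3LYP-D3(BJ)/def2-SVP in the gas phase.

The verdicts come item by item. On the barrier: the blind forecast of 28.0 kcal/mol for the barrier in electronic energy above the complex of the two partners at ωB97M-V/def2-TZVP//B3LYP-D3(BJ)/def2-SVP in the gas phase came out 9.9 kcal/mol too low. On the carbon-hydrogen contact that is being made: the blind forecast of 1.45 Å for H1-C8 at the transition state came out 0.07 Å too short, which counts as a hit. On the hydroxyl bond: the forecast of 1.15 Å for O4-H4 came out 0.19 Å too short. On the place of the saddle point along the path: the blind forecast that the transition state would be central holds: this is a central transition state.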